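Notes to self, reading the drawing. Left side, `CO[C:7]([O:2][C@H:3](C(C)=O)[CH:5]=[CH2:4])=[CH2:6]`: C7 bears a methoxy group, O2 and the methylene end C6; O2 leads to C3, a stereocentre with one hydrogen, an acetyl group and C5; C5 is double-bonded to the methylene end C4. Right side, `CO[C:7](=[O:2])[CH2:6][CH2:4]/[CH:5]=[CH:3]\C(C)=O`. The step drawn here, read from left to right, is a Claisen-type [3,3]-sigmatropic rearrangement of an allyl vinyl or allyl aryl ether, sulfide or amine.

C6-C4 forms, joining the two methylene ends, and O2-C3 breaks. C7-O2 rises to a double bond, C6-C7 drops to a single bond, C5-C4 drops to a single bond, and C3-C5 rises to a double bond. At the saddle point the reacting atoms form a ring of six atoms, a boat, and the acetyl carbonyl on C3 has its oxygen on the same side of its bond to C3 as the forming double bond C3-C5. What is new in the product: a methyl ester at C7 with O2 as its carbonyl oxygen, a chain of two methylene carbons, C6 and C4, and an acetyl group on C3 that stands cis to C4 across the new alkene.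

The two barriers told here count from the reactant at its lowest located minimum; in this class one molecule passes through the saddle point; all at B3LYP-D3(BJ)/def2-SVP in the gas phase, the geometries and harmonic frequencies too. No vibration is ever at rest; what all of them keep at absolute zero is the zero-point energy, and its change enters the barrier. The electronic barrier of this step, 20.9 kcal/mol, becomes 19.7 kcal/mol with zero-point energy: the correction amounts to -1.2 kcal/mol. 2,211 steps counted for the class: a median correction of -1.4 kcal/mol, four in five between -1.8 kcal/mol and -0.9 kcal/mol; this step's correction lies inside that range. With only the electronic barrier of a further step in hand: take off 1.4 kcal/mol, keep 0.5 kcal/mol as margin; at least four of five counted steps lay inside. Applied here the rule yields 19.5 kcal/mol, the calculation 19.7 kcal/mol; that leaves 0.2 kcal/mol, which is inside the margin.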